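`CC(=O)[N-:1]/[N+:9](C)=[N:4]/C(F)(F)F.FC(F)[C:7]#[CH:3]`

What happens, bond by bond, when these two molecules react?

Two bonds have to be made, N4-C3 and N1-C7, and you can read them off the reaction as drawn: `CC(=O)[N-:1]/[N+:9](C)=[N:4]/C(F)(F)F.FC(F)[C:7]#[CH:3]>>CC(=O)[N:1]1[N:9](C)[N:4](C(F)(F)F)[CH:3]=[C:7]1C(F)F`. Take each side in turn. On the left stands `CC(=O)[N-:1]/[N+:9](C)=[N:4]/C(F)(F)F`, a chain of three nitrogens. N1 carries the acetyl group and the formal negative charge. N9, in the middle, carries a methyl group and the formal positive charge, and it is joined to N4 by a double bond. N4 carries the trifluoromethyl group. The partner is `[CH:3]#[C:7]C(F)F`, with a carbon-carbon triple bond between C7 and C3. C7 carries the difluoromethyl group and C3 carries a hydrogen.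

Now count what the drawing asks for. N1 gains a bond to C7, and N4 gains a bond to C3. N4-N9 drops to a single bond. C3-C7 drops to a double bond. No bond is drawn as broken: every pair of atoms joined on the left stays joined on the right. The two formal charges are absent from the product as drawn, `CC(=O)[N:1]1[C:7](C(F)F)=[CH:3][N:4](C(F)(F)F)[N:9]1C`. There N1, N9, N4, C3 and C7 make up a ring of five atoms, and each of the four groups stays on the atom that carried it.

As drawn, from left to right, this step is a 1,3-dipolar cycloaddition of an azimine to an alkyne.

The drawing leaves three things open. How high is the barrier on the way to this ring? Where along the path does the transition state lie? And do N4-C3 and N1-C7 change together, or one after the other?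

To answer these, we follow the path from the reactant end. One note on energies comes before we set out: barriers are counted from the complex of the two partners; unless something else is named they are given in electronic energy, in the gas phase, at B3LYP-D3(BJ)/def2-SVP. One note on bonds as well: bond orders are Wiberg bond orders in the IAO basis.

What we watch is the pair of distances between the atoms that end up bonded, N4 to C3 and N1 to C7. 23% into the stretch of the path in which the bonds change, the electronic energy at B3LYP-D3(BJ)/def2-SVP in the gas phase stands at 11.8 kcal/mol above the complex of the two partners; N4-C3 is 2.34 Å long (bond order 0.15), N1-C7 is 2.42 Å long (0.12).

Keep those two pairs of atoms in view and move on to the top of the climb. The transition state comes at 43% of the stretch of the path in which the bonds change, and judged by how far the bond changes have come, the transition state is early. The height of that saddle point is the barrier you need: the calculation gives a barrier of 14.7 kcal/mol in electronic energy above the complex of the two partners at B3LYP-D3(BJ)/def2-SVP in the gas phase, and a second method on the same geometry gives a barrier of 17.4 kcal/mol in electronic energy above the complex of the two partners at ωB97M-V/def2-TZVP//B3LYP-D3(BJ)/def2-SVP in the gas phase.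

Now for the order of the two new bonds. Along the path N4-C3 and N1-C7 change together. Along the path the bonds change in one stage. Each of the two can also be placed on the path by its own mark. N4-C3 is half changed at 55% of the stretch of the path in which the bonds change, and N1-C7 is half changed at 59% of that stretch.

Then comes the descent on the other side of the saddle point, and the same two distances are what to look at. 98% into the stretch of the path in which the bonds change, the electronic energy at B3LYP-D3(BJ)/def2-SVP in the gas phase stands at 30.2 kcal/mol below the complex of the two partners; N4-C3 is 1.51 Å long (bond order 1.00), N1-C7 is 1.54 Å long (0.92). At 98% of that stretch the path is not yet at its end: the energy there lies 30.9 kcal/mol above the minimum at the product end of the path. The step has a reaction energy in electronic energy between the minima at the two ends of the path at B3LYP-D3(BJ)/def2-SVP in the gas phase that comes to -61.1 kcal/mol.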